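Look first at what the drawing shows you. One reactant is `C[N:5]=[O:6]`, where N5 carries a methyl group and a double bond to O6. The other is `C[O:1][N:7](C)[NH2:2]`, where N7 carries a methyl group, the methoxy oxygen O1 and the amino nitrogen N2, and H2 sits on N2. The products are `CON(C)O` and `[H]/N=N/C`.

Which bonds have to change? O1-N5 forms and H2-O6 forms. N2-H2 breaks and N7-O1 breaks. In the product, N5 and O6 are drawn with a single bond, and N7 and N2 with a double bond. The reacting atoms N5, O6, H2, N2, N7 and O1 close a ring of six atoms at the transition state.

What would you say with no computer at hand? The forecaster reasoned that the nitrogen-oxygen single bond to the methoxy group is intrinsically weak and that O1 should therefore be a good leaving atom. It reasoned that N5 should accept O1 readily and that O6 should be the natural basic site for H2. The forecaster expected the heavy-atom cleavage to be further along at the saddle point, with H2 still largely kept by N2 and that bond only somewhat stretched. For the barrier, the forecaster argued that a weak breaking bond and a strong new pi bond should keep it down, while the reorganisation of two heavy-atom bonds at once should keep it from being small.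

Bond orders (Wiberg, IAO basis) and IAO charges are ours, at B3LYP-D3(BJ)/def2-SVP on the geometries of the RGD1 data set. The saddle point and the energies are that set's own: electronic energies at B3LYP-D3/TZVP in the gas phase, each side as the set optimised it, each molecule on its own. The set assigned the saddle point to this reaction with a trained classifier, and it reports no path followed from it at a DFT level.

How long are the four bonds in the ring? The optimised saddle point has 2.00 Å for O1-N5 and 1.50 Å for H2-O6 and 1.11 Å for N2-H2 and 2.43 Å for N7-O1 at the transition state. On the bond to hydrogen, the forecast of 1.20 Å for N2-H2 was 0.09 Å too long, which counts as a hit. For the methoxy cleavage the result is plain: the forecast of 1.95 Å for N7-O1 was 0.48 Å too short.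

How far has each breaking bond come? On the shares of change: N7-O1 has made 81% of its change in bond order, and N2-H2 has made 26% of its change in bond order. The blind forecast that N7-O1 would be further along than N2-H2 at the transition state holds: at the transition state, N2-H2 is less advanced than N7-O1. Turn now to the two forming bonds: O1-N5 has made 44% of its change in bond order at the transition state, and H2-O6 has made 25% of its change in bond order. Where does that place the whole ring? On average the four forming and breaking bonds stand at 44% of their change in bond order, and the saddle point is central.

How high is the climb? The calculation finds a barrier above the separate reactants that comes to 18.7 kcal/mol. Set against that number, the blind forecast of 28.0 kcal/mol for the barrier was 9.3 kcal/mol too high. How do the two sides compare? Between them stands a -3.2 kcal/mol reaction energy. For the way back, you have a reverse barrier above the separate products that comes to 22.0 kcal/mol.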